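Put yourself where the forecaster stood. It could see the structures, the bonds that change and the kind of calculation asked for. It could see no energy, no length and no charge from that calculation. The reaction as drawn is `C1C[N:6]2[C@H](N(C([C@@H]2C1)=O)c1ccc(cc1)[N+]([O-])=O)c1ccc(cc1)Cl.[Br:2][CH2:5]C=C>>C=C[CH2:5][N@+:6]12CCC[C@H]1C(=O)N(c1ccc([N+](=O)[O-])cc1)[C@@H]2c1ccc(Cl)cc1.[Br-:2]`.

The change drawn is a substitution of halide by a tertiary amine.

What can you read off the drawing? In the substrate, N6 is bonded to three carbons. In the allyl bromide, C5 carries the bromine. Which bonds change? N6-C5 forms and C5-Br2 breaks. The products are a cation with a positively charged N6 and a bromide ion.

So how would you reason toward a barrier? The forecaster reasoned that the neutral pair must separate charge without help. It reasoned that the neighbouring vinyl group should lower the barrier. It thought that bromide as a good leaving group should do the same. The forecaster judged N6 a poor nucleophile. It reasoned that the lactam and nitroaryl groups reduce the electron density at N6. It argued that the large polarizable substrate could stabilize the departing bromide. The forecaster guessed one height for the barrier from this balance.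

And the two lengths at the saddle point? The forecaster reasoned that charge separation needs an extended C5-Br2 bond. It expected the weak nucleophilicity of N6 to keep the forming N6-C5 bond long, but that premise is mistaken: by the Hammond postulate, a weaker nucleophile tends to give a later saddle point with a shorter forming bond.

Now for the calculation. Barriers count from the partners' complex, as gas-phase electronic energy, except where stated. Both energies and geometries were taken from OrbMol v2, a neural network potential.

How high is the step? The computed step has a barrier of 32.9 kcal/mol. The blind forecast of 24.0 kcal/mol for the barrier was 8.9 kcal/mol too low. One initial conformer lies behind the barrier.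

What does the saddle point look like? GFN2-xTB yielded both the charges and the Wiberg bond orders. The computed structure has N6-C5-Br2 at 160° in the transition state.

Take the bond that breaks. For this bond the computation shows C5-Br2 measuring 1.96 Å in the path's first minimum and C5-Br2 at 2.61 Å in the transition state. The forecast of 2.50 Å for C5-Br2 proved 0.11 Å too short. The same structure carries a C5-Br2 bond order of 0.43.

Now take the bond that forms. For reference, the computed product shows N6-C5 of length 1.52 Å at the product end of the path. The saddle-point structure has an N6-C5 bond order of 0.37 in the transition structure and N6-C5 at 1.94 Å in the transition structure. The forecast of 2.08 Å for N6-C5 ended up 0.14 Å too long. The potential approximates ωB97M-V/def2-TZVPD.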